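At the reactant end of the path stands `[SiH2-][SH+]CC1CCCC1`, with its reacting atoms labelled `C1CCC(C[S@@H+:1][SiH2-:4])C1`. A ring of five carbons carries a single methylene group on one ring carbon. That methylene carbon is bonded to S1, and S1 carries two further partners, Si4 and H1. S1 bears a formal positive charge. Si4 bears a formal negative charge and, as drawn, two hydrogens of its own. The step as a whole is drawn as `C1CCC(C[S@@H+:1][SiH2-:4])C1>>C1CCC(C[S:1][SiH3:4])C1`. As drawn, from left to right, this step is a shift of a hydrogen from sulfur to silicon in the Lewis adduct of a silylene with a single thiol molecule, the second half of the insertion into the S-H bond, computed in the gas phase.

Reading the two sides against each other shows what must change. H1 leaves S1 and ends on Si4: S1-H1 breaks and Si4-H1 forms. The product, `[SiH3:4][S:1]CC1CCCC1`, has three hydrogens on Si4, none on S1, and no formal charge on either atom. S1 carries three bonds at the reactant end, to the methylene carbon, to Si4 and to H1, and two in the product. The ring and its methylene group are drawn alike on both sides, and S1 stays bonded to Si4 in the drawing.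

The path itself comes next. For all that follows, here the level is B3LYP-D3(BJ)/def2-SVP in the gas phase, energies are told in electronic energy and a barrier is measured from the minimum at the reactant end of the path, save where something else is named. Along the way, charges are IAO charges and bond orders are Wiberg bond orders in the IAO basis.

H1 is the atom to follow, through its two bonds. How do Si4-H1 and S1-H1 stand at a point on the climb? The point at 47% of the stretch of the path in which the bonds change has an electronic energy at B3LYP-D3(BJ)/def2-SVP in the gas phase of 13.9 kcal/mol above the minimum at the reactant end of the path, with 1.76 Å for Si4-H1 (bond order 0.37), 1.50 Å for S1-H1 (0.60).

Where does the transition state lie? The transition state lies at 59% of the stretch of the path in which the bonds change. The path has a single stage.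

And what do Si4-H1 and S1-H1 look like there? The point at 59% of the stretch of the path in which the bonds change has an electronic energy at B3LYP-D3(BJ)/def2-SVP in the gas phase of 14.6 kcal/mol above the minimum at the reactant end of the path, with 1.66 Å for Si4-H1 (bond order 0.53), 1.62 Å for S1-H1 (0.45).

How high is the barrier at that transition state? The calculation finds a barrier that comes to 14.6 kcal/mol in electronic energy above the minimum at the reactant end of the path at B3LYP-D3(BJ)/def2-SVP in the gas phase. Beside it stands a barrier that comes to 18.3 kcal/mol in electronic energy above the minimum at the reactant end of the path at ωB97M-V/def2-TZVP//B3LYP-D3(BJ)/def2-SVP in the gas phase.

How far have the bond changes come at the transition state? Judged by how far the bond changes have come at the transition state, 56% on average (under 40% early, over 60% late), the transition state is central; the per cent of the stretch says where it lies on the way, which is another measure.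

Beyond the transition state, H1 is again the atom to follow, with Si4-H1 and S1-H1 as the bonds to read. The point at 91% of the stretch of the path in which the bonds change has an electronic energy at B3LYP-D3(BJ)/def2-SVP in the gas phase of 9.1 kcal/mol above the minimum at the reactant end of the path, with 1.52 Å for Si4-H1 (bond order 0.84), 1.96 Å for S1-H1 (0.14). The point at 91% of that stretch is not the path's end: its energy stands 52.5 kcal/mol above the minimum at the product end of the path. For the whole step the calculation gives a reaction energy that comes to -43.4 kcal/mol in electronic energy between the minima at the two ends of the path at B3LYP-D3(BJ)/def2-SVP in the gas phase.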